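Question: how does the step `Cc1cccc([C:4]#[N+:1][S-:8])c1.Br[C:7]#[CH:9]>>Cc1cccc(-[c:4]2[n:1][s:8][c:7](Br)[cH:9]2)c1` run from its reactant end to its product end, and where on that path does its transition state lie?

Answer: two bonds have to be made, C4-C9 and S8-C7, and no bond has to be broken outright. C4 is the nitrile carbon of `Cc1cccc([C:4]#[N+:1][S-:8])c1`, the atom that carries the benzene ring with its methyl group. It is joined by a triple bond to N1, and N1 is bonded to S8. The drawing gives N1 a formal positive charge and S8 a formal negative one. C7 and C9 are the two carbons of the triple bond in `[CH:9]#[C:7]Br`; C7 carries the bromine and C9 carries the hydrogen. The new bonds link C4 to C9 and S8 to C7, so N1 stays between C4 and S8 and a ring closes. The product `Cc1cccc(-[c:4]2[cH:9][c:7](Br)[s:8][n:1]2)c1` has a five-membered ring of one nitrogen, one sulfur and three carbons, and it carries no formal charges. C4-N1 and C9-C7, drawn as triple bonds on the left, stand as bonds of that ring on the right.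

The step drawn here, read from left to right, is a 1,3-dipolar cycloaddition of a nitrile sulfide to an alkyne.

For every energy from here on, barriers are counted from the complex of the two partners; unless something else is named they are given in electronic energy, in the gas phase, at B3LYP-D3(BJ)/def2-SVP. For the changing bonds, by bond order is meant the Wiberg bond order in the IAO basis.

Where on the path does the transition state lie? The transition state comes at 20% of the stretch of the path in which the bonds change. How high does it stand? The climb to it comes out as a barrier of 15.3 kcal/mol in electronic energy above the complex of the two partners at B3LYP-D3(BJ)/def2-SVP in the gas phase. Beside it stands a barrier of 17.4 kcal/mol in electronic energy above the complex of the two partners at ωB97M-V/def2-TZVP//B3LYP-D3(BJ)/def2-SVP in the gas phase.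

How far have the two forming bonds come at the transition state? The two forming bonds have made 17% of their change in bond order at the transition state, on average: by that measure (under 40% early, over 60% late) it is early; where it lies on the way, in per cent of the stretch, is another measure. Along the path the bonds change in one stage.

The atoms to look at next are C4 and C9, and with them S8 and C7. At 49% of the stretch of the path in which the bonds change the electronic energy at B3LYP-D3(BJ)/def2-SVP in the gas phase is 0.7 kcal/mol below the complex of the two partners, with C4-C9 at 1.92 Å (bond order 0.70), S8-C7 at 2.48 Å (0.59). C4-C9 and S8-C7 are again the bonds to read at the next point. At 97% of that stretch the energy is -61.1 kcal/mol, with C4-C9 at 1.50 Å (bond order 1.16), S8-C7 at 1.91 Å (1.06).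

At 97% of that stretch the path is not yet at its end: the energy there lies 15.5 kcal/mol above the minimum at the product end of the path. The step as a whole has a reaction energy of -76.6 kcal/mol in electronic energy between the minima at the two ends of the path at B3LYP-D3(BJ)/def2-SVP in the gas phase. B3LYP-D3(BJ)/def2-SVP puts this step's reaction energy too high: on the same geometries ωB97M-V/def2-TZVP gives -84.6 kcal/mol.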